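Question: for the rearrangement `[H]/[N:8]=[C:9]1/[C:6](N)=[C:3](O)C[N:7]1C>>C[N:7]1C[C:3]1(O)[C:6](N)=[C:9]=[NH:8]`, how high is the barrier, what are the lengths of the two changing bonds to nitrogen at the transition state, and where on the path does that transition state lie?

The forecaster could see the two drawn structures, the bonds that change, the level of theory and the medium. It could see no energy, no length and no bond order from the calculation. What the structures show is this. The reactant `[H]/[N:8]=[C:9]1/[C:6](N)=[C:3](O)C[N:7]1C` is a ring of five atoms in which N7 carries a methyl group and is bonded to C9. C9 carries the exocyclic imine nitrogen N8, C6 carries an amino group, and C3 carries a hydroxyl group. In the product `C[N:7]1C[C:3]1(O)[C:6](N)=[C:9]=[NH:8]` N7 sits in a ring of three atoms. N7-C3 forms and N7-C9 breaks. C3-C6 drops to a single bond and C9-C6 rises to a double bond. The reacting atoms N7, C9, C6 and C3 make up a ring of four atoms at the transition state.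

From these structures the forecaster reasoned toward a barrier. The forecaster pictured the step as a thermal shift of nitrogen across the three-carbon frame from C9 over C6 to C3. The forecaster thought that a shift of this kind would have no cheap way to make one bond while giving up the other. The forecaster argued that the groups would add to the cost. In the forecaster's view, N7-C9 was strengthened by the sharing of the lone pair on N7 with the imine at N8, and the forecaster thought that the methyl and amino groups would feed the same conjugated system. Pulling N7 off C9 should therefore cost much of that stabilisation. The forecaster reasoned further that the new bond would close a small ring onto a carbon that has to turn pyramidal with its hydroxyl group. The cumulated product was expected to lie above the conjugated reactant in energy. The forecaster inferred that the transition state would then look like the product. At that point the forming bond should already be fairly short, and the breaking bond should be somewhat longer than the forming one.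

Now the calculation, beginning with the geometry. At the saddle point the calculation gives N7-C3 at 2.01 Å at the transition state, against N7-C3 at 1.43 Å at the product end of the path. On this forming bond: the blind forecast of 1.85 Å for N7-C3 at the transition state is 0.16 Å shorter than the calculated value. For the bond that is given up, the calculation finds N7-C9 at 2.21 Å, against N7-C9 at 1.39 Å at the reactant end of the path. On this breaking bond: the blind forecast of 2.05 Å for N7-C9 at the transition state is 0.16 Å shorter than the calculated value. The saddle point has a single imaginary frequency of 364i cm-1, and the path runs in one stage.

The energy comes next, and a convention is needed for it: barriers are counted from the minimum at the reactant end of the path; unless something else is named they are given in electronic energy, in the gas phase, at M06-2X/def2-TZVP//B3LYP-D3(BJ)/def2-SVP. The calculation gives a barrier in electronic energy above the minimum at the reactant end of the path at M06-2X/def2-TZVP//B3LYP-D3(BJ)/def2-SVP in the gas phase that comes to 88.8 kcal/mol. On the height of the barrier: the blind forecast of 58.0 kcal/mol for the barrier in electronic energy above the minimum at the reactant end of the path at M06-2X/def2-TZVP//B3LYP-D3(BJ)/def2-SVP in the gas phase lies 30.8 kcal/mol under the calculated value. For the step as a whole the calculation gives a reaction energy of 49.6 kcal/mol in electronic energy between the minima at the two ends of the path at M06-2X/def2-TZVP//B3LYP-D3(BJ)/def2-SVP in the gas phase.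

The remaining question is where on the path the saddle point stands, and bond orders speak to it. For what follows, by bond order is meant the Wiberg bond order in the IAO basis, by charge the IAO charge, at B3LYP-D3(BJ)/def2-SVP. According to the calculation, N7-C3 has covered 45% of the way to its product bond order at the transition state, and N7-C9 has covered 76% of the way to its product bond order. The calculation also finds that on average the two forming and breaking bonds stand at 60% of their change in bond order. On the position of the transition state: the blind forecast that the transition state would be late holds: this is a late transition state.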